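`C1CC([C@@H:6]2[C@H:9]3[CH:8]=[CH:4][C@H:5]([CH:7]=[CH:2]3)[CH2:3]2)C1>>[cH:4]1[cH:8][cH:9][cH:2][cH:7][cH:5]1.C1CC([CH:6]=[CH2:3])C1`

`c1coc([C@H:6]2[C@H:9]3[CH:8]=[CH:4][C@H:5]([CH:7]=[CH:2]3)[CH2:3]2)n1>>[cH:4]1[cH:8][cH:9][cH:2][cH:7][cH:5]1.c1coc([CH:6]=[CH2:3])n1`

Read from left to right, both reactions drawn here are of one class: each is a retro-Diels-Alder loss of an alkene from a bicyclooctadiene to an arene.

One change between the two structures: the group on C6. The cyclobutyl member has a saturated four-membered carbon ring there. The oxazol-2-yl member has an oxazole ring instead, five-membered with one oxygen and one nitrogen, attached through the ring carbon that sits between those two heteroatoms. The rest of the two reactants is drawn alike.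

Skeleton, for both: C9 and C5 are the bridgeheads, joined by three bridges. One is the alkene bridge of C8 and C4, one the alkene bridge of C2 and C7, and one the saturated bridge of C6 and C3, with C6 bonded to C9 and C3 bonded to C5.

Both reactions break the same two bonds, C9-C6 and C5-C3, and no new bond joins atoms that were apart. C3-C6 rises to a double bond. Note for later: the group sits directly on a reacting atom, C6, one end of the breaking bond C9-C6.

Products: C9, C8, C4, C5, C7 and C2 leave as benzene in both members. The other product is the alkene made of C3 and C6, with a methylene end at C3 and the group on C6: vinylcyclobutane for the cyclobutyl member, the vinyl-substituted oxazole for the oxazol-2-yl member.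

At 1.0 kcal/mol or less a gap counts as too close to call; the zero of both barriers is the reactant at its lowest located minimum; the barriers are given at B3LYP-D3(BJ)/def2-SVP, in the gas phase, all of them; both kinds of energy rest on the geometries computed at B3LYP-D3(BJ)/def2-SVP, and the harmonic frequencies are computed there too; the free energies are for 298.15 K, each molecule taken as an ideal gas at 1 atm.

For the cyclobutyl member the barrier in electronic energy is 27.7 kcal/mol, for the oxazol-2-yl member it is 23.2 kcal/mol, a gap of 4.5 kcal/mol with the oxazol-2-yl member as the lower.

The barriers in free energy are 24.8 kcal/mol for the cyclobutyl member and 20.7 kcal/mol for the oxazol-2-yl member; the gap is 4.1 kcal/mol, and the lower barrier is the oxazol-2-yl member's.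

Between electronic energy and free energy the two barriers move by -2.9 kcal/mol (the cyclobutyl member) and -2.5 kcal/mol (the oxazol-2-yl member); the gap between the two, counted as the oxazol-2-yl member's barrier less the cyclobutyl member's, changes from -4.5 kcal/mol to -4.1 kcal/mol, by 0.4 kcal/mol.

Over 130 counted pairs, made of 110 reactions of this class, a gap moves by 0.2 kcal/mol in the median where a barrier moves by 2.9 kcal/mol (sizes alone), and by 0.6 kcal/mol or less in eight pairs of ten; of the 61 pairs whose gap is called in electronic energy, the order in free energy is the same in 60, the reverse in none and too close to call in 1; this pair is one of those counted.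

For a further pair of this class, the gap in electronic energy carries over to free energy as it is, within 0.6 kcal/mol in eight cases of ten; a barrier by itself moves by 2.9 kcal/mol in the median, at least twice as far as a gap (0.2 kcal/mol); these numbers leave aside how near the harmonic treatment comes to the truth.

Here the gap moves by 0.4 kcal/mol, which is within the allowance of 0.6 kcal/mol; the pair's order holds: the oxazol-2-yl member has the lower barrier in electronic energy and in free energy.

How often such an estimate holds was counted on some computed cases of the class; for further cases it may hold less often.

With the geometries unchanged, a better level, ωB97M-V/def2-TZVP, gives electronic barriers of 34.7 kcal/mol for the cyclobutyl member and 31.7 kcal/mol for the oxazol-2-yl member.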